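`O=[C:2]1[O:10][C@@H:7]2[CH:11]=[CH:9][C@@:6]1(C(F)(F)F)[CH:8]=[C:4]2Br`

C6 carries the trifluoromethyl group and is bonded to the carbonyl carbon C2. C7 carries one hydrogen and is bonded to O10, so C2 and O10 form a bridge between C6 and C7. C4 carries the bromine and stands next to C7, while C8 links C4 to C6. C9 and C11 form the second link between C6 and C7. The reaction as drawn is `O=[C:2]1[O:10][C@@H:7]2[CH:11]=[CH:9][C@@:6]1(C(F)(F)F)[CH:8]=[C:4]2Br>>O=[C:2]=[O:10].FC(F)(F)[c:6]1[cH:9][cH:11][cH:7][c:4](Br)[cH:8]1`. The step drawn here, read from left to right, is a retro-Diels-Alder loss of carbon dioxide from the bicyclic adduct of a 2-pyrone and an alkyne. Two bonds break, C6-C2 and C7-O10. C2 and O10 leave as carbon dioxide, and the six carbons C4, C6, C7, C8, C9 and C11 remain as the ring of the product.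

The forecaster reasoned that the new benzene ring would be worth more than the two sigma bonds cost. It thought that carbon dioxide would add to the driving force as a very stable molecule. The forecaster concluded that the reaction energy would be strongly negative. The forecaster pictured both bonds breaking in one concerted event. It reasoned that partial delocalisation across the developing ring would ease the saddle point. It judged that this would hold the barrier down.

Turning to the energies, unless something else is named, an energy here is an electronic energy at ωB97M-V/def2-TZVP on geometries from B3LYP-D3(BJ)/def2-SVP in the gas phase, and a barrier is counted from the reactant at its lowest located minimum. The calculation gives a barrier of 20.3 kcal/mol in electronic energy above the reactant at its lowest located minimum at ωB97M-V/def2-TZVP//B3LYP-D3(BJ)/def2-SVP in the gas phase. As to the height of this climb, the blind forecast of 27.0 kcal/mol for the barrier in electronic energy above the reactant at its lowest located minimum at ωB97M-V/def2-TZVP//B3LYP-D3(BJ)/def2-SVP in the gas phase lies 6.7 kcal/mol over the calculated value.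

Zero-point energy is the vibrational energy that a molecule retains at absolute zero. Including it leads to a barrier of 18.6 kcal/mol in electronic energy with zero-point energy above the reactant at its lowest located minimum at ωB97M-V/def2-TZVP//B3LYP-D3(BJ)/def2-SVP in the gas phase. On the geometry's own footing, going from electronic energy to electronic energy with zero-point energy at B3LYP-D3(BJ)/def2-SVP in the gas phase lowers the barrier, counted from the reactant at its lowest located minimum, by 1.7 kcal/mol. Enthalpy brings a barrier of 18.7 kcal/mol in enthalpy above the reactant at its lowest located minimum at ωB97M-V/def2-TZVP//B3LYP-D3(BJ)/def2-SVP in the gas phase. The next kind of energy, free energy, comes out as a barrier of 18.3 kcal/mol in free energy (harmonic, 1 atm) above the reactant at its lowest located minimum at ωB97M-V/def2-TZVP//B3LYP-D3(BJ)/def2-SVP in the gas phase. The treatment of low modes then gives a barrier of 18.4 kcal/mol in free energy (low modes after Grimme, 1 atm) above the reactant at its lowest located minimum at ωB97M-V/def2-TZVP//B3LYP-D3(BJ)/def2-SVP in the gas phase. The other standard state comes last, with a barrier of 18.3 kcal/mol in free energy (harmonic, 1 M) above the reactant at its lowest located minimum at ωB97M-V/def2-TZVP//B3LYP-D3(BJ)/def2-SVP in the gas phase. Its counterpart for the low modes is a barrier of 18.4 kcal/mol in free energy (low modes after Grimme, 1 M) above the reactant at its lowest located minimum at ωB97M-V/def2-TZVP//B3LYP-D3(BJ)/def2-SVP in the gas phase.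

The geometries now stay fixed while the level of theory changes. Side by side, the barrier in electronic energy above the reactant at its lowest located minimum in the gas phase, always with the saddle point and the minima on both sides as optimised at B3LYP-D3(BJ)/def2-SVP, comes to 15.5 kcal/mol at B3LYP-D3(BJ)/def2-SVP, 20.6 kcal/mol at M06-2X/def2-TZVP, 18.0 kcal/mol at PBE0-D3(BJ)/def2-TZVP, 20.7 kcal/mol at ωB97X-D/def2-SVP and 20.3 kcal/mol at ωB97M-V/def2-TZVP. Taken one at a time, set against B3LYP-D3(BJ)/def2-SVP, PBE0-D3(BJ)/def2-TZVP//B3LYP-D3(BJ)/def2-SVP raises the barrier, counted from the reactant at its lowest located minimum, by 2.5 kcal/mol, both in electronic energy in the gas phase. Next, set against B3LYP-D3(BJ)/def2-SVP, M06-2X/def2-TZVP//B3LYP-D3(BJ)/def2-SVP raises the barrier, counted from the reactant at its lowest located minimum, by 5.1 kcal/mol, both in electronic energy in the gas phase. Finally, set against B3LYP-D3(BJ)/def2-SVP, ωB97X-D/def2-SVP//B3LYP-D3(BJ)/def2-SVP raises the barrier, counted from the reactant at its lowest located minimum, by 5.2 kcal/mol, both in electronic energy in the gas phase.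

The path closes with a reaction energy of -50.5 kcal/mol in electronic energy between the minima at the two ends of the path at ωB97M-V/def2-TZVP//B3LYP-D3(BJ)/def2-SVP in the gas phase. The same ends show a reaction energy of -55.7 kcal/mol in electronic energy between the minima at the two ends of the path at B3LYP-D3(BJ)/def2-SVP in the gas phase. The step also has a reaction energy of -47.3 kcal/mol in electronic energy between the separate, relaxed molecules of the two sides at ωB97M-V/def2-TZVP//B3LYP-D3(BJ)/def2-SVP in the gas phase. The blind forecast of -46.0 kcal/mol for the reaction energy in electronic energy between the separate, relaxed molecules of the two sides at ωB97M-V/def2-TZVP//B3LYP-D3(BJ)/def2-SVP in the gas phase lies 1.3 kcal/mol over the calculated value and counts as a hit.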